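Which bonds change when the ester `C/[CH:8]=[CH:7]/C(=O)OCC` meets the peroxy acid `C[C:4](=[O:10])[O:3][OH:9]`, and how high is the barrier of that step?

In the ester the reacting atoms are the alkene carbons C7 and C8. C7 carries one hydrogen and the ethyl ester group, whose carbonyl carbon is bonded directly to it. C8 carries one hydrogen and a methyl group, and the two substituents stand trans across the C8-C7 double bond as drawn. In the peroxy acid, C4 carries a methyl group, is doubly bonded to O10 and singly bonded to O3. O3 is bonded to O9, and O9 carries H9, so O9 is the outer oxygen of the peroxide link.

The reaction as drawn is `CCOC(=O)/[CH:7]=[CH:8]/C.C[C:4](=[O:10])[O:3][OH:9]>>CCOC(=O)[C@H:7]1[C@H:8](C)[O:9]1.C[C:4]([OH:10])=[O:3]`.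

Reading the two sides against each other, O9 passes from the peroxy acid to the alkene and ends up bonded to both C7 and C8, so a three-membered ring of C7, C8 and O9 closes. This ring is the epoxide `CCOC(=O)[C@@H:7]1[O:9][C@H:8]1C`. C8-O9 forms, C7-O9 forms, and C8-C7 drops to a single bond. On the other partner, O9-O3 breaks and O9-H9 breaks. H9 goes to the carbonyl oxygen, where the new bond H9-O10 forms. C4 keeps both of its oxygens, but their roles swap: C4-O10 drops to a single bond and O3-C4 rises to a double bond. The second product is acetic acid, `CC(=O)O`. The ester group and both methyl groups come through unchanged. Three bonds form, two break and three change order, all in the same step, and the transition state located for it has the ester carbonyl group s-trans to the reacting C8-C7 double bond.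

No structure was relaxed in a solvent: each number there rests on single points at the gas-phase geometries and is set against the gas phase; energies are electronic, at B3LYP-D3(BJ)/def2-SVP, the barrier counted from the complex of the two partners; 0.5 kcal/mol or less counts as about the same. The calculation gives this step a barrier of 20.5 kcal/mol in the gas phase. In acetonitrile the conductor-like model lowers the barrier by 2.1 kcal/mol and SMD lowers it by 1.5 kcal/mol. In toluene the conductor-like model lowers the barrier by 1.1 kcal/mol and SMD lowers it by 0.8 kcal/mol. In the conductor-like model the barrier comes out 1.0 kcal/mol lower in acetonitrile than in toluene. The charges are IAO charges.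

The named atoms are C7 and C8 of the alkene and C4, O3, O9, O10 and H9 of the peroxy acid: at them C8-O9, C7-O9 and H9-O10 form, O9-H9 and O9-O3 break, C8-C7 and C4-O10 drop to single bonds, and O3-C4 rises to a double bond.

Signs aside, the named atoms bear 0.13 e more charge at the transition state than at the reactant end of the path. Take 100 steps computed alike whose named atoms bear over 0.10 e more charge, signs aside, at the transition state: acetonitrile in the conductor-like model lowers the barrier in 62 of them, leaves it about the same in 21 and raises it in 17; this step is among the 62 with the lower barrier; in SMD acetonitrile lowers this step's barrier.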